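Trust nothing that the drawing cannot show. At the reactant end of the path stands `CC(=O)OCc1cc[c:7](-[c:5]2[n:9][o:3][c:2](=O)[o:6]2)cc1`, and every claim has to start from its atoms. The reaction as drawn is `CC(=O)OCc1cc[c:7](-[c:5]2[n:9][o:3][c:2](=O)[o:6]2)cc1>>CC(=O)OCc1cc[c:7]([N:9]=[C:5]=[O:6])cc1.O=[C:2]=[O:3]`. As drawn, from left to right, this step is a loss of carbon dioxide from a dioxazolone to an isocyanate (the Lossen type).

Read the ring off the labels: C5, N9, O3, C2 and O6 close a five-membered ring, and C2 also carries a carbonyl oxygen. C5 carries the benzene ring through C7. The ester group on that benzene ring stands on both sides of the reaction as drawn. Now compare the two sides and count: one bond forms, C7-N9, and three break, C7-C5, N9-O3 and C2-O6. C5-O6 rises to a double bond, and O3-C2 rises to a double bond too. C2 leaves with O3 as `O=C=O`, while N9 ends up bonded to both C7 and C5 in `CC(=O)OCc1cc[c:7]([N:9]=[C:5]=[O:6])cc1`. The drawing therefore asks C7 to trade C5 for N9, its neighbour in the ring.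

Two terms need pinning down before any figure is allowed in. Barriers are counted from the minimum at the reactant end of the path; unless something else is named they are given in electronic energy, in the gas phase, at B3LYP-D3(BJ)/def2-SVP. By bond order is meant the Wiberg bond order in the IAO basis, by charge the IAO charge.

Start with the ring. On the climb, how long are N9-O3 and C2-O6, and is there any bond yet between C7 and N9? 24% into the stretch of the path in which the bonds change, the electronic energy at B3LYP-D3(BJ)/def2-SVP in the gas phase stands at 37.5 kcal/mol above the minimum at the reactant end of the path; C7-N9 is 2.26 Å long (bond order 0.07), C7-C5 is 1.51 Å long (0.92), N9-O3 is 1.75 Å long (0.62), C2-O6 is 1.91 Å long (0.41).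

What does crossing the top cost these atoms? The calculation gives a barrier in electronic energy above the minimum at the reactant end of the path at B3LYP-D3(BJ)/def2-SVP in the gas phase that comes to 42.3 kcal/mol. Beside it stands a barrier in electronic energy above the minimum at the reactant end of the path at ωB97M-V/def2-TZVP//B3LYP-D3(BJ)/def2-SVP in the gas phase that comes to 45.2 kcal/mol.

Where does the transition state lie? The transition state lies at 35% of the stretch of the path in which the bonds change, and judged by how far the bond changes have come, the transition state is central.

Do the bonds of the ring and the bonds at C7 change together, or one after the other? Along the path C2-O6 changes before C7-N9, and along the path C7-C5 lags behind N9-O3. Along the path the bonds change in one stage.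

A sceptic still wants the saddle point itself checked: how do N9-O3 and C7-N9 stand there, and C2-O6 and C7-C5? At the transition state, C7-N9 is less advanced than N9-O3, and at the transition state, C2-O6 is further along than C7-C5.

That leaves C7, with N9 to gain and C5 to lose. Past the saddle point, what do C7-N9 and C7-C5 show? 50% into the stretch of the path in which the bonds change, the electronic energy at B3LYP-D3(BJ)/def2-SVP in the gas phase stands at 35.9 kcal/mol above the minimum at the reactant end of the path; C7-N9 is 1.96 Å long (bond order 0.39), C7-C5 is 1.58 Å long (0.69), N9-O3 is 2.18 Å long (0.10), C2-O6 is 2.28 Å long (0.08).

Yet at 50% of that stretch the path is not yet at its end: the energy there lies 81.7 kcal/mol above the minimum at the product end of the path. The step as drawn carries a -45.8 kcal/mol reaction energy in electronic energy between the minima at the two ends of the path at B3LYP-D3(BJ)/def2-SVP in the gas phase.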